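`C[S@@+]([O-])c1c(C(=O)NN2CCCCC2)[n:1][c:3](-[c:4]2[c:5]([Cl:9])cc(Cl)c[cH:7]2)[n:6]1-[c:2]1ccc(Cl)cc1`

We start with the rings. At the centre of the board sits a five-membered imidazole ring, and two aryl rings hang from it by single bonds. C3, the carbon between N1 and N6, carries a dichlorophenyl ring through C4-C3, and N6 carries a chlorophenyl ring through N6-C2. The carbon beside N6 bears a methyl sulfinyl group. The carbon beside N1 bears an amide whose nitrogen is bonded to the nitrogen of a six-membered piperidine ring.

`C[S@@+]([O-])c1c(C(=O)NN2CCCCC2)[n:1][c:3](-[c:4]2[c:5]([Cl:9])cc(Cl)c[cH:7]2)[n:6]1-[c:2]1ccc(Cl)cc1`

We read the moving part straight off the drawing: the dichlorophenyl ring turns about C4-C3 while we hold the imidazole still. The step is the passage of two linked aromatic rings through a common plane. What flanks that bond on each side? Next to the axis, C5 bears a chlorine, C7 bears a hydrogen, N6 bears an aryl ring and N1 is bare. And which way round does the ring go? At the top C5 faces N1 and C7 faces N6. Both geometries and energies were computed with a neural network potential, OrbMol v2.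

The forecaster read the two neighbours of C3 as very unequal, with N1 bare and N6 carrying a large chlorophenyl ring roughly perpendicular to the imidazole. Conjugation favoured flatness, but the ortho chlorine and the aryl group on N6 opposed it, and the forecaster settled on a clearly twisted start with the chlorine leaning toward N1. This passage looked like the easier of the two flat forms, because the chlorine met N1 while the small H7 faced the aryl group. The outward splay of the five-membered ring gave the chlorine some room, yet the chlorine and the nitrogen lone pair still repelled each other, and H7 pressed against C2, which could bend away only slightly. Regained conjugation and angle widening at C3 and C4 were counted as partial relief, and the sulfinyl and amide groups as too remote to matter. The forecaster therefore committed to a modest barrier, in line with a singly ortho-chlorinated biaryl.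

Now we turn to the calculation. How twisted are the rings along the way? At the outset the angle between the two ring planes is about 75°, at the top 0°, at the finish about 80°. On the twist at the start the forecaster said 50°, which is about 25° too narrow. Does the axis itself give way? C4-C3 stays at 1.48 Å throughout. How tight are the two meetings? Where C5 passes N1, the nearest approach is Cl9···N1 at 2.86 Å. At the top, where C7 meets N6, H7···C2 is down to 2.24 Å. What does the whole passage cost? Numbers mean gas-phase electronic energy, counted from the first minimum. The path climbs to a saddle point 7.0 kcal/mol above the start. The barrier belongs to one starting conformer. The forecast of 6.0 kcal/mol for the barrier proved 1.0 kcal/mol too low. The potential was fitted to ωB97M-V/def2-TZVPD. And how do the two ends compare? End minus start is 0.2 kcal/mol, too little to call one the lower. We leave one last note on the board. Only this passage was computed, not the one that brings C5 past N6.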